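`c1coc([C@@H:3]2[N:5]=[CH:9][CH2:7]2)n1`

Which bonds have to be made and broken among C3, N5, C9 and C7 as you read across `c1coc([C@@H:3]2[N:5]=[CH:9][CH2:7]2)n1>>c1coc(/[CH:3]=[N:5]/[CH:9]=[CH2:7])n1`? As drawn, from left to right, this step is a four-electron ring opening of a 1-azetine. Start on the left. What do you see? A four-membered ring of C3, N5, C9 and C7. C3 is a stereocentre: besides its ring bonds to N5 and C7, it carries a hydrogen and an oxazole ring, attached through the oxazole carbon that stands between the ring oxygen and the ring nitrogen. N5 carries no hydrogen; it has a single bond to C3 and a double bond to C9. C9 carries one hydrogen and is bonded to C7. C7 is a methylene carbon, bonded to C9 and to C3.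

So which bond is lost? C7-C3 breaks, and that opens the four-membered ring. Which bond forms between atoms that were unconnected? None does. The other three bonds on the reacting atoms stay in place and change their order. N5-C3 rises to a double bond. C7-C9 rises to a double bond. C9-N5 drops to a single bond. What about the oxazole ring? It is drawn the same on both sides, and it remains attached to C3.

What is new on the right? The chain is open, with C3 now a doubly bonded carbon that bears one hydrogen and the oxazole ring. As drawn, the oxazole ring and C9 stand trans across the double bond between C3 and N5, and C7 is now a terminal methylene end.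

Gas phase, electronic energies, barriers from the reactant at its lowest located minimum; the geometries come from B3LYP-D3(BJ)/def2-SVP. -1.4 kcal/mol: by so much this step's barrier moves from B3LYP-D3(BJ)/def2-SVP, 28.2 kcal/mol, to B3LYP-D3(BJ)/def2-TZVP, 26.8 kcal/mol. Among the 328 steps of its class computed alike the median move is -1.3 kcal/mol; between -1.7 kcal/mol and -0.7 kcal/mol lie eight of ten: this step lies inside that span. Add the class's median to a barrier at B3LYP-D3(BJ)/def2-SVP: in eight of ten or more of these steps the sum lay within 0.6 kcal/mol of the barrier at B3LYP-D3(BJ)/def2-TZVP; on a next step of the class allow for as much. Tried on this step: 26.9 kcal/mol expected, 26.8 kcal/mol found at B3LYP-D3(BJ)/def2-TZVP: off by 0.1 kcal/mol, inside the allowance.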